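What can be read off the drawings before any number is asked for? The methyl member is `[H]/N=[C:6](/[C:8](C)=[N:1]/C)[CH2:9]C` and the hydroxy member is `[H]/N=[C:6](/[C:8](C)=[N:1]/O)[CH2:9]C`. In both, C6 carries an imine nitrogen and the ethyl group through C9, and C8 next to it carries a methyl group and the double bond to N1. The products are `C[N:1]([C:8](C)=[C:6]=N)[CH2:9]C` and `C[C:8]([N:1](O)[CH2:9]C)=[C:6]=N`. Between reactant and product C9-N1 forms and C9-C6 breaks, and the reacting atoms C9, C6, C8 and N1 make a ring of four atoms at the saddle point. The one change is the group on N1, methyl or hydroxy. It sits directly on an atom that receives a new bond.

What would one make of that from the structures alone? The forecaster reasoned that a methyl group should leave the electrons at N1 available for the incoming carbon. It reasoned that a hydroxy group would pull density from N1 and make it a poorer partner. The forecaster argued that the oxygen lone pairs would also stabilise the hydroxy reactant, and that this help would be lost with the double bond at N1. It expected no compensation on the product side.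

To test this an energy scale has to be fixed: unless something else is named, an energy here is an electronic energy at B3LYP-D3/TZVP in the gas phase, and a barrier is counted from the reactant as the data set optimised it on its own. The energies are the RGD1 data set's own, at B3LYP-D3/TZVP; the set assigned each saddle point to its reaction with a trained classifier and reports no path followed from any of them at a DFT level; bond orders and charges are ours, at B3LYP-D3(BJ)/def2-SVP on the data set's geometries. On the two barriers, the calculation gives that the barrier in electronic energy at B3LYP-D3/TZVP in the gas phase (above the reactant as the data set optimised it on its own) of the hydroxy member and that of the methyl member lie 0.9 kcal/mol apart, which counts as about the same. On the two barriers side by side: the blind forecast that the methyl member would have the lower barrier does not hold: the barrier in electronic energy at B3LYP-D3/TZVP in the gas phase (above the reactant as the data set optimised it on its own) for the methyl member, 90.5 kcal/mol, and that for the hydroxy member, 91.4 kcal/mol, are about the same.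

What do the two saddle points show? A scale for bonds and charges is needed: the charges are IAO charges and the bond orders are of Wiberg's kind, in the IAO basis, at B3LYP-D3(BJ)/def2-SVP on the data set's geometries. The changed group sits on N1. The bond to ask about next is C9-N1, and the calculation finds that the share of its change in bond order that C9-N1 has made at the transition state of the methyl member, 40%, and that at the transition state of the hydroxy member, 44%, are about the same. For the bond that breaks, the share of its change in bond order that C9-C6 has made at the transition state of the methyl member, 62%, is smaller than that at the transition state of the hydroxy member, 68%. Within each member, at the transition state of the methyl member, C9-C6 is further along than C9-N1, and at the transition state of the hydroxy member, C9-N1 is less advanced than C9-C6. As to position, the transition state is central in both members.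

Where does the charge sit? On the substituted atom, the calculation gives that the charge on N1 at the transition state of the hydroxy member, -0.08 e, is more positive than that at the transition state of the methyl member, -0.17 e. On the carbon that gives up the ethyl group, the charge on C6 at the transition state of the hydroxy member, 0.11 e, is more positive than that at the transition state of the methyl member, -0.10 e. On the migrating carbon, the charge on C9 at the transition state of the methyl member, -0.19 e, is more positive than that at the transition state of the hydroxy member, -0.23 e.

What remains is the energy of the step as a whole, and the calculation gives that the reaction energy in electronic energy at B3LYP-D3/TZVP in the gas phase (between the molecules of the two sides, each as the data set optimised it on its own) for the methyl member, 24.4 kcal/mol, is lower than that for the hydroxy member, 32.3 kcal/mol.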